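`CC[C:5]1=[CH:3][CH:6]=[CH:2]C1.NC(=O)[CH:4]=[CH2:9]`

Two bonds form in this step, C5-C9 and C2-C4: `CC[C:5]1=[CH:3][CH:6]=[CH:2]C1.NC(=O)[CH:4]=[CH2:9]>>CC[C@:5]12C[C@H:2]([CH:6]=[CH:3]1)[C@@H:4](C(N)=O)[CH2:9]2`. No bond breaks outright in the drawing. C5-C3 drops to a single bond, C6-C2 drops to a single bond and C9-C4 drops to a single bond, while C3-C6 rises to a double bond. As drawn, from left to right, this step is a Diels-Alder reaction.

The left-hand reactant is a five-membered ring with an ethyl group on C5, and C5, C3, C6 and C2 are its four doubly bonded carbons. In the other reactant C4 bears the carbamoyl group and C9 is the methylene end. In the product C5 is bonded to the ethyl group, the ring methylene, C3 and C9, and C2 is bonded to the ring methylene, C6 and C4. The ring methylene now bridges C5 and C2. At the saddle point the reacting atoms form a ring of six atoms, and the approach is exo.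

The saddle point and the minima on both sides were optimised at B3LYP-D3(BJ)/def2-SVP. The other two levels, M06-2X/def2-TZVP and ωB97X-D/def2-SVP, enter as single points on those geometries. How high is the barrier to this step? And how far does that number differ from one level to the next?

For what comes, energies are given in electronic energy at B3LYP-D3(BJ)/def2-SVP in the gas phase and a barrier is counted from the separated molecules, unless something else is named. The calculation gives this step a barrier of 7.3 kcal/mol at B3LYP-D3(BJ)/def2-SVP in the gas phase, in electronic energy, above the separated molecules. The first single point, on the same set of geometries, yields a barrier of 12.8 kcal/mol at M06-2X/def2-TZVP//B3LYP-D3(BJ)/def2-SVP in the gas phase, in electronic energy, above the separated molecules. The second single point comes out at a barrier of 11.1 kcal/mol at ωB97X-D/def2-SVP//B3LYP-D3(BJ)/def2-SVP in the gas phase, in electronic energy, above the separated molecules.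

What energy separates the two sides of the step? The optimised structures give a reaction energy of -28.0 kcal/mol at B3LYP-D3(BJ)/def2-SVP in the gas phase, in electronic energy, between the separate, relaxed molecules of the two sides. The first single point on them yields a reaction energy of -27.4 kcal/mol at M06-2X/def2-TZVP//B3LYP-D3(BJ)/def2-SVP in the gas phase, in electronic energy, between the separate, relaxed molecules of the two sides. The second comes out at a reaction energy of -35.1 kcal/mol at ωB97X-D/def2-SVP//B3LYP-D3(BJ)/def2-SVP in the gas phase, in electronic energy, between the separate, relaxed molecules of the two sides.

Back to the barrier, with each shift counted from the level at which the geometries were optimised. Taking the levels in the same order, going from B3LYP-D3(BJ)/def2-SVP to M06-2X/def2-TZVP//B3LYP-D3(BJ)/def2-SVP, in electronic energy in the gas phase, raises the barrier, counted from the separated molecules, by 5.5 kcal/mol. For the remaining level, going from B3LYP-D3(BJ)/def2-SVP to ωB97X-D/def2-SVP//B3LYP-D3(BJ)/def2-SVP, in electronic energy in the gas phase, raises the barrier, counted from the separated molecules, by 3.8 kcal/mol.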